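When the four-membered ring of this chlorinated ketone opens, which bonds change, and how high is the barrier on the path to each of the two alkene geometries?

Both paths share one ring and one broken bond. The reaction as drawn for the E-alkene path is `CC(C)(C)[C@@H:9]1[C:5](=O)[CH:1]=[C:8]1Cl>>CC(C)(C)/[CH:9]=[C:8](/Cl)[CH:1]=[C:5]=O`, and for the Z-alkene path it is `CC(C)(C)[C@H:9]1[C:5](=O)[CH:1]=[C:8]1Cl>>CC(C)(C)/[CH:9]=[C:8](\Cl)[CH:1]=[C:5]=O`. The reactant is a ring of four carbons with one carbonyl group. In that ring, C9 bears the tert-butyl group and a hydrogen, C5 is the carbonyl carbon, C1 bears a hydrogen, and C8 bears the chlorine. C1 and C8 are joined by the ring's double bond.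

On either path C5-C9 breaks and the ring opens to a chain. As drawn, C8-C9 rises to a double bond, C1-C8 drops to a single bond and C5-C1 rises to a double bond, leaving C5 as the carbon of a ketene end, doubly bound to both C1 and the oxygen. The chlorine stays on C8, and C9 and C1 each keep their hydrogen. Nothing is added or lost: reactant and product are isomers. The product chain is an unbranched run of C9, C8, C1 and C5, with the tert-butyl group at one end and the oxygen at the other.

Where, then, do the paths part? The drawn bond changes cannot tell them apart, for they are alike on both sides. The paths go by the name of their product: `CC(C)(C)/[CH:9]=[C:8](/Cl)[CH:1]=[C:5]=O` is the E-alkene and `CC(C)(C)/[CH:9]=[C:8](\Cl)[CH:1]=[C:5]=O` is the Z-alkene. These two differ in how the tert-butyl group on C9 and the chlorine on C8 stand across the new C8-C9 double bond. The two drawings of the reactant carry opposite senses at the stereocentre C9 and so are mirror images, but the hand drawn is arbitrary: either enantiomer can take either path.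

What is open can be put as questions. How long is C5-C9 at each transition state? How high is each barrier? How far along its path does each transition state stand?

By bond order is meant the Wiberg bond order in the IAO basis, at B3LYP-D3(BJ)/def2-SVP. What follows is electronic energy at ωB97M-V/def2-TZVP on geometries from B3LYP-D3(BJ)/def2-SVP in the gas phase, with each barrier counted from the reactant at its lowest located minimum, wherever nothing else is named.

Follow the E-alkene path to its saddle point: the optimised structure has C5-C9 measuring 2.17 Å at the E-alkene transition state. The Z-alkene path comes to a saddle point of its own, and there the calculation finds C5-C9 measuring 2.13 Å at the Z-alkene transition state.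

What are the two barriers? From the E-alkene path to the Z-alkene path the barrier in electronic energy above the reactant at its lowest located minimum at ωB97M-V/def2-TZVP//B3LYP-D3(BJ)/def2-SVP in the gas phase goes down by 3.7 kcal/mol, from 31.6 kcal/mol to 27.9 kcal/mol. On the fork itself, the Z-alkene path is favoured over the E-alkene path, of the paths computed.

What sets the two transition states apart? Take the breaking bond side by side: C5-C9 at the E-alkene transition state, 2.17 Å, is longer than that bond at the Z-alkene transition state, 2.13 Å. Where does each transition state stand between reactant and product? The E-alkene transition state is late, while the Z-alkene transition state is central.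

Now the two products, each set against the reactant. The reaction energy in electronic energy between the reactant and the product, each at its lowest located minimum at ωB97M-V/def2-TZVP//B3LYP-D3(BJ)/def2-SVP in the gas phase on the E-alkene path, 3.2 kcal/mol, and that on the Z-alkene path, 2.7 kcal/mol, are about the same.

A last pair of barriers remains for the reader to set beside the gap above: the barrier in electronic energy above the reactant at its lowest located minimum at B3LYP-D3(BJ)/def2-SVP in the gas phase on the E-alkene path, 28.5 kcal/mol, is higher than that on the Z-alkene path, 24.3 kcal/mol.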